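`O=[c:2]1[o:7][n:5][c:9](-[c:6]2ccc(Oc3ccccc3)nc2)[o:8]1`

To make and break, by atom labels: C6-N5 forms; C6-C9, N5-O7 and C2-O8 break; the drawing is `O=[c:2]1[o:7][n:5][c:9](-[c:6]2ccc(Oc3ccccc3)nc2)[o:8]1>>O=[C:2]=[O:7].c1ccc(Oc2cc[c:6]([N:5]=[C:9]=[O:8])cn2)cc1`. As drawn, from left to right, this step is a loss of carbon dioxide from a dioxazolone to an isocyanate (the Lossen type).

Left side: a single molecule, built on a five-membered ring of two carbons, two oxygens and one nitrogen. Walking that ring: C2 is the carbonyl carbon, with the carbonyl oxygen outside the ring and O7 and O8 as its ring neighbours. O7 is tied to N5, N5 is double-bonded to C9, and C9 closes back to O8. C9 also carries the substituent through C6, a carbon of a pyridine ring. In that pyridine, one ring carbon stands between C6 and the ring nitrogen, and the ring carbon opposite C6 bears a phenoxy group, an oxygen link out to a phenyl ring.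

Right side: two separate molecules, carbon dioxide and the isocyanate, and neither keeps the five-membered ring. Carbon dioxide holds C2, O7 and the carbonyl oxygen, and O7-C2 rises to a double bond. The isocyanate holds a chain running from C6 to N5, then C9, then O8, and C9-O8 rises to a double bond. C6 passes from C9 to N5: the pyridine ring is bonded to a carbon on the left side and to a nitrogen on the right.

Electronic energies in the gas phase are used throughout; reaction energies are differences between the separate, relaxed molecules of the two sides; one set of geometries, optimised at B3LYP-D3(BJ)/def2-SVP, serves both levels. The reaction energy of this step is -43.6 kcal/mol at B3LYP/def2-SVP, -40.1 kcal/mol at B3LYP-D3(BJ)/def2-SVP; the shift is +3.5 kcal/mol. Over 256 counted steps of this class, the shift has a median of +3.5 kcal/mol, eight of ten from +3.2 kcal/mol to +4.2 kcal/mol; this step, one of those counted, lies inside that span. For a further step in this class, add 3.5 kcal/mol to the value at B3LYP/def2-SVP, and the result estimates that step's reaction energy at B3LYP-D3(BJ)/def2-SVP; 0.7 kcal/mol is the margin, as far as that span reaches from the median; the margin is on the shift between the two levels alone, not on how accurate either level is. On this step -43.6 kcal/mol plus 3.5 kcal/mol gives -40.1 kcal/mol, which is the value computed at B3LYP-D3(BJ)/def2-SVP to the tenth.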